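Notes for later me, one step only: `O=[S@:7]1[O:3][CH2:6][CH:1]=[CH:8][C@H:2]1Cc1ccccc1>>O=[S:7]=[O:3].c1ccc(C/[CH:2]=[CH:8]\[CH:1]=[CH2:6])cc1`.

The forecaster's first thought on seeing these structures was that the long carbon-sulfur bond would be the weak point of the ring.

As drawn, from left to right, this step is a retro-hetero-Diels-Alder loss of sulfur dioxide from a sultine to a diene.

Reading the drawing: the ring has six atoms, S7, O3, C6, C1, C8 and C2, with a double bond between C1 and C8. C2 carries the benzyl group and is bonded to S7, while C6 is a methylene end bonded to O3. A second oxygen stands on S7 outside the ring. C2-S7 and C6-O3 break. C8-C1 drops to a single bond, C2-C8 and C1-C6 rise to double bonds, and O3-S7 rises to a double bond as well. On the right-hand side the four carbons C2, C8, C1 and C6 make up the diene, and S7 leaves with its two oxygens as sulfur dioxide.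

The forecaster judged the carbon-sulfur bond the weaker of the two that break. It expected that bond to stretch much further at the saddle point than the carbon-oxygen bond. It reasoned that the benzyl group on C2 would support allylic character there as the bond lengthened. The forecaster guessed each stretched length from an assumed starting length for that bond. On energy, the forecaster reasoned that the ring was only modestly bound relative to sulfur dioxide plus the diene. It expected a low barrier for a pericyclic fragmentation. The forecaster judged the reaction energy mildly endothermic, with the barrier only somewhat above it. It concluded that the transition state would lie midway along the path.

Now the calculation, beginning with the two bonds that break. On the carbon-sulfur bond, the calculation has C2-S7 measuring 1.87 Å at the reactant end of the path, and the saddle point has C2-S7 measuring 2.46 Å at the transition state. The forecast of 2.50 Å for C2-S7 was 0.04 Å too long, which counts as a hit. For the other breaking bond it has C6-O3 measuring 1.43 Å at the reactant end of the path, and the saddle point has C6-O3 measuring 1.91 Å at the transition state. For this second bond, the forecast of 2.05 Å for C6-O3 was 0.14 Å too long, which counts as a hit.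

Before any bond order, a note on terms: the bond orders are of Wiberg's kind, in the IAO basis and the charges are IAO charges, at B3LYP-D3(BJ)/def2-SVP. The bond order of C2-S7 at the transition state, 0.36, is smaller than that of C6-O3, 0.45. The diene carbons at the saddle point carry a bond order of 1.38 for C2-C8 at the transition state and a bond order of 1.36 for C1-C6, beside a bond order of 1.48 for C8-C1. On the sulfur side the computed structure has a bond order of 1.10 for O3-S7. On sulfur the charges run from S7 with a charge of 1.23 e at the reactant end of the path to S7 with a charge of 1.18 e at the transition state. The ring oxygen goes with O3 with a charge of -0.56 e at the reactant end of the path and O3 with a charge of -0.65 e at the transition state.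

How far have the two breaking bonds come? C2-S7 has made 60% of its change in bond order, and C6-O3 has made 53% of its change in bond order. The two breaking bonds have made 56% of their change in bond order on average, with a synchronicity of 0.94 at the transition state. Along the path the bonds change in one stage. The blind forecast that the transition state would be central holds: this is a central transition state.

Energies last. Unless something else is named, an energy here is an electronic energy at ωB97M-V/def2-TZVP on geometries from B3LYP-D3(BJ)/def2-SVP in the gas phase, and a barrier is counted from the reactant at its lowest located minimum. This step's numbers are for its exo transition state. The products, taken apart, come with a reaction energy of 10.8 kcal/mol in electronic energy between the separate, relaxed molecules of the two sides at ωB97M-V/def2-TZVP//B3LYP-D3(BJ)/def2-SVP in the gas phase. Then the climb over the saddle point: the path has a barrier in electronic energy above the reactant at its lowest located minimum at ωB97M-V/def2-TZVP//B3LYP-D3(BJ)/def2-SVP in the gas phase that comes to 32.7 kcal/mol. The blind forecast of 23.0 kcal/mol for the barrier in electronic energy above the reactant at its lowest located minimum at ωB97M-V/def2-TZVP//B3LYP-D3(BJ)/def2-SVP in the gas phase was 9.7 kcal/mol too low.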